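Both reactants are five-membered rings holding two nitrogens, `O[c:3]1[n:4][cH:9][nH:1][cH:6]1` and `CO[c:3]1[n:4][cH:9][nH:1][cH:6]1`. N1 carries a hydrogen and is joined to C6 and C9. C9 lies between N1 and N4, and C3 lies between N4 and C6. The one change sits on the oxygen attached to C3: a hydrogen in the hydroxy member, a methyl group in the methoxy member. In the step `O[c:3]1[n:4][cH:9][nH:1][cH:6]1>>[H]/[N:1]=[CH:6]/[C-:3](O)[N+:4]#[CH:9]` the ring opens. N1-C9 breaks, and the chain that remains is drawn with an imine at N1 and C6, a formal negative charge on C3 and a formal positive charge on N4, which is triply bonded to C9. The varied group therefore stands on a reacting atom whose bond C3-C6 is among those that change, and two bonds away from each end of the breaking bond.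

From the structures one would expect the two oxygen groups to act on C3 in closely matched ways. The forecaster reasoned that the bulk of the climb should be shared by the pair. It thought that the hydroxyl hydrogen could reach toward the lone pair developing on N1 as the ring opens. Such a contact was expected to stabilise the opened region of the path and the transition state with it. The forecaster held that the methoxy group could offer nothing of the kind. It also judged that the geometry of the contact would be poor, so that the advantage of the hydroxy member should stay small.

For the energies, barriers are counted from the minimum at the reactant end of the path; unless something else is named they are given in electronic energy, in the gas phase, at ωB97M-V/def2-TZVP//B3LYP-D3(BJ)/def2-SVP. On the order of the two members, the blind forecast that the hydroxy member would have the lower barrier does not hold: the barrier in electronic energy above the minimum at the reactant end of the path at ωB97M-V/def2-TZVP//B3LYP-D3(BJ)/def2-SVP in the gas phase for the hydroxy member, 74.1 kcal/mol, is higher than that for the methoxy member, 71.9 kcal/mol. Going from one member to the other, the calculation gives that the barrier in electronic energy above the minimum at the reactant end of the path at ωB97M-V/def2-TZVP//B3LYP-D3(BJ)/def2-SVP in the gas phase of the methoxy member lies 2.2 kcal/mol below that of the hydroxy member. On the size of the difference, the blind forecast of 1.5 kcal/mol for the gap by which the hydroxy member would lie below the other, both barriers taken in electronic energy above the minimum at the reactant end of the path at ωB97M-V/def2-TZVP//B3LYP-D3(BJ)/def2-SVP in the gas phase, came out 3.7 kcal/mol too large.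

The next question is where the transition state lies on the path. According to the calculation, the transition state is late in both members. The ends of the breaking bond come next, and here charges are IAO charges and bond orders are Wiberg bond orders in the IAO basis, at B3LYP-D3(BJ)/def2-SVP. The calculation finds that the two members are about the same in the charge on C9 and the charge on N1, all at the transition state. As for where the step ends, the reaction energy in electronic energy between the minima at the two ends of the path at ωB97M-V/def2-TZVP//B3LYP-D3(BJ)/def2-SVP in the gas phase for the methoxy member, 70.2 kcal/mol, is lower than that for the hydroxy member, 72.2 kcal/mol. At the level of the geometries themselves the calculation gives a 69.3 kcal/mol barrier in electronic energy above the minimum at the reactant end of the path at B3LYP-D3(BJ)/def2-SVP in the gas phase for the hydroxy member. Its counterpart is a 67.3 kcal/mol barrier in electronic energy above the minimum at the reactant end of the path at B3LYP-D3(BJ)/def2-SVP in the gas phase for the methoxy member.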